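`C1CC1[C@@H]1C[C@H:5]2[CH:2]=[CH:3][C@@H:6]1[N:4]=[N:1]2>>C1CC1[C@@H]1C[CH:5]=[CH:2][CH:3]=[CH:6]1.[N:1]#[N:4]`

`CNC(=O)[C@H]1C[C@@H:5]2[CH:2]=[CH:3][C@H:6]1[N:4]=[N:1]2>>CNC(=O)[C@H]1C[CH:5]=[CH:2][CH:3]=[CH:6]1.[N:1]#[N:4]`

The two reactions drawn here belong to one class: read from left to right, each is a retro-Diels-Alder loss of dinitrogen from the bridged adduct of an azine and an alkene or allene.

The two structures differ in one group: at the same position of the same skeleton, the cyclopropyl member bears a cyclopropyl ring and the methylcarbamoyl member bears a methylcarbamoyl group, attached through its carbonyl carbon. Each reactant is a bicyclic molecule whose two bridgehead carbons are joined by three bridges of two atoms each, and every ring formed by two of these bridges is six-membered. The bridgeheads are C5 and C6. One bridge is the nitrogen-nitrogen double bond between N1 and N4, with N1 on C5 and N4 on C6. A second is the carbon-carbon double bond between C2 and C3, with C2 on C5 and C3 on C6. The third is saturated: a methylene carbon on C5 and an unlabelled ring carbon on C6. This unlabelled carbon holds the changed group, and it stands next to C6, an atom that loses its bond to nitrogen. In both members, C5-N1 and N4-C6 break. C5-C2 and C6-C3 rise to double bonds, C3-C2 drops to a single bond, and N1-N4 rises to a triple bond. The products are dinitrogen, from N1 and N4, and a cyclohexadiene whose two saturated ring atoms are the methylene carbon and the carbon with the changed group.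

Both members' barriers are counted from the reactant at its lowest located minimum; the geometries come from the gas phase for both media; a gap is called only where it is larger than 1.0 kcal/mol; every barrier below is an electronic energy at B3LYP-D3(BJ)/def2-SVP. The barriers in the gas phase are 6.8 kcal/mol for the cyclopropyl member and 8.0 kcal/mol for the methylcarbamoyl member, a gap of 1.2 kcal/mol with the cyclopropyl member as the lower. In a conductor-like polarizable continuum model of toluene the calculation gives 7.9 kcal/mol for the cyclopropyl member and 8.8 kcal/mol for the methylcarbamoyl member: 0.9 kcal/mol apart, and so too close to call. From the gas phase to the conductor-like model of toluene the cyclopropyl member's barrier moves by +1.1 kcal/mol and the methylcarbamoyl member's by +0.8 kcal/mol; the gap between the two, counted as the methylcarbamoyl member's barrier less the cyclopropyl member's, changes from +1.2 kcal/mol to +0.9 kcal/mol, by 0.3 kcal/mol. For the 416 pairs counted in this class, which 385 reactions make up, barriers move by 1.0 kcal/mol in the median, gaps by 0.1 kcal/mol, each taken without its sign; in eight of ten pairs the gap moves by 0.2 kcal/mol at most; of the 71 pairs with a called gap in the gas phase the order is the same in the conductor-like model of toluene for 58, the other way round for none and too close to call for 13; this pair is among those counted. As for a further pair of this class, what the gap is in the gas phase serves as the estimate in the conductor-like model of toluene, and eight of ten stay within 0.2 kcal/mol of that; a single barrier is another matter: its median move, 1.0 kcal/mol, is at least twice the gap's, 0.1 kcal/mol; what is counted is what the change of medium does to a pair's gap, not the error of the continuum model. Worked on this pair: a move of 0.3 kcal/mol, beyond the allowance of 0.2 kcal/mol; the order of the two is called in the gas phase and too close to call in the conductor-like model of toluene.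

How often such an estimate holds was counted on some computed cases of the class; for further cases it may hold less often.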